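`CC(=O)[C@@H:9]1[CH:4]=[CH:3][CH2:7][N:1]=[N:5]1>>CC(=O)/[CH:9]=[CH:4]/[CH:3]=[CH2:7].[N:1]#[N:5]`

`C[C@H:9]1[CH:4]=[CH:3][CH2:7][N:1]=[N:5]1>>C/[CH:9]=[CH:4]/[CH:3]=[CH2:7].[N:1]#[N:5]`

As drawn, from left to right, either reaction is a retro-Diels-Alder loss of dinitrogen from a 3,6-dihydropyridazine to a diene.

Common to the acetyl member and the methyl member is the reactant's core, a six-membered ring with two adjacent nitrogen atoms. Going round it, N5 is bonded to C9, C9 to C4, C4 by a double bond to C3, C3 to C7 and C7 to N1, and N1 closes the ring through its double bond to N5. C7 is a methylene carbon in each reactant. In both reactions C9-N5 and C7-N1 break, and N1-N5 rises to a triple bond. Along the carbon chain, C9-C4 and C3-C7 each rise to a double bond, while C4-C3 drops to a single bond. The one group that is changed stands directly on C9, an atom that loses a bond: the acetyl member has an acetyl group there, the methyl member a methyl group. Each reaction yields dinitrogen and an open-chain diene with that group on its C9 end and C7 as its methylene end.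

The energies at both levels rest on the geometries optimised at B3LYP-D3(BJ)/def2-SVP; gaps of 1.0 kcal/mol or less are left uncalled; electronic energy and the gas phase apply to every barrier here; the zero of both barriers is the reactant at its lowest located minimum.

For the acetyl member the barrier at B3LYP-D3(BJ)/def2-SVP is 6.6 kcal/mol, for the methyl member it is 8.4 kcal/mol: the two lie 1.8 kcal/mol apart, and the acetyl member has the lower barrier.

At B3LYP-D3(BJ)/def2-TZVP the barrier is 4.9 kcal/mol for the acetyl member and 6.9 kcal/mol for the methyl member; between the two lies a gap of 2.0 kcal/mol, the acetyl member being the lower.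

The change from B3LYP-D3(BJ)/def2-SVP to B3LYP-D3(BJ)/def2-TZVP moves the acetyl member's barrier by -1.7 kcal/mol and the methyl member's by -1.5 kcal/mol; with its sign, as the methyl member's barrier less the acetyl member's, the gap reads +1.8 kcal/mol and then +2.0 kcal/mol: a move of 0.2 kcal/mol.

For the 315 pairs counted in this class, which 253 reactions make up, the sizes of the moves have these medians: 1.6 kcal/mol for a barrier, 0.3 kcal/mol for a gap; for eight of ten gaps the move is 0.7 kcal/mol or less; of the 144 pairs whose gap is called at B3LYP-D3(BJ)/def2-SVP, the order at B3LYP-D3(BJ)/def2-TZVP is the same in 123, the reverse in none and too close to call in 21; this pair is one of those counted.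

As for a further pair of this class, the estimate of the gap at B3LYP-D3(BJ)/def2-TZVP is the gap at B3LYP-D3(BJ)/def2-SVP, to within 0.7 kcal/mol in eight cases of ten; against a gap's 0.3 kcal/mol, a barrier's own median move is 1.6 kcal/mol: twice as much or more; these numbers are on the change of level alone, not on how true either level is.

Here the gap moves by 0.2 kcal/mol, which is within the allowance of 0.7 kcal/mol; and the order stands: the lower barrier is the acetyl member's at B3LYP-D3(BJ)/def2-SVP and at B3LYP-D3(BJ)/def2-TZVP.

How often such an estimate holds was counted on some computed cases of the class; for further cases it may hold less often.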